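In `C/[CH:8]=[CH:4]\OC(F)(F)F.Clc1ccc([C:9](=[O:3])[O:1][OH:6])cc1>>C[C@H:8]1[C@@H:4](OC(F)(F)F)[O:6]1.Clc1ccc([C:9]([OH:3])=[O:1])cc1`, the alkene carbons C8 and C4 each carry one hydrogen; C8 bears a methyl group and C4 bears the oxygen of a trifluoromethoxy group, and these two substituents are drawn on the same side of the C8-C4 double bond.

As drawn, from left to right, this step is an epoxidation of an alkene by a peracid (the Prilezhaev reaction).

The alkene is `C/C=C\OC(F)(F)F`. Its partner is the peracid `[O:3]=[C:9]([O:1][OH:6])c1ccc(Cl)cc1`, a benzene ring with a chlorine para to the carbon C9. C9 carries a doubly bonded O3 and a singly bonded O1; O1 is joined to O6, and O6 bears H6. On the product side stand the epoxide `C[C@@H]1O[C@@H]1OC(F)(F)F`, a three-membered ring of two carbons and one oxygen, and the carboxylic acid `O=C(O)c1ccc(Cl)cc1`.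

O6 passes from O1 to the alkene: the O6-O1 bond breaks, the new bonds C8-O6 and C4-O6 form, and C8-C4 drops to a single bond. H6 passes from O6 to O3: the O6-H6 bond breaks and the H6-O3 bond forms. At C9, the C9-O3 bond drops to a single bond and the O1-C9 bond rises to a double bond, which makes O3 the hydroxyl oxygen of the acid and O1 its carbonyl oxygen. In the epoxide, C4 carries two oxygens, O6 and the trifluoromethoxy oxygen, while C8 carries O6 alone among oxygens. Both of these carbons are drawn as stereocentres.

All energies are electronic energies in the gas phase; one set of geometries, optimised at B3LYP-D3(BJ)/def2-SVP, serves both levels; each reaction energy is taken between the separate, relaxed molecules of the two sides.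

At M06-2X/def2-TZVP this step's reaction energy is -56.8 kcal/mol; at ωB97M-V/def2-TZVP it is -54.1 kcal/mol; the shift is +2.7 kcal/mol.

Among the 503 steps counted for this class, the shift has its median at +3.1 kcal/mol; +2.5 kcal/mol to +3.8 kcal/mol holds eight of ten; among those counted, this step lies inside that span.

Given a further step of the class, the class's rule gives that step's reaction energy at ωB97M-V/def2-TZVP as the one at M06-2X/def2-TZVP plus 3.1 kcal/mol, with a margin of 0.7 kcal/mol, as far as that span reaches from the median; what the margin covers is the shift's spread among the counted steps, not the error of either level.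

On this step: -56.8 kcal/mol plus 3.1 kcal/mol gives -53.7 kcal/mol, against -54.1 kcal/mol at ωB97M-V/def2-TZVP; the two values lie 0.4 kcal/mol apart, inside the margin.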